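How high is the barrier of this step, when one saddle point can be quoted as several different numbers?

Let us begin with the two partners as drawn, `[CH:5]#[N+:8][CH2-:2]` and `CC(=O)N(C)[CH:9]=[CH2:1]`. In the first, C5 carries one hydrogen and is triply bonded to N8, which bears the formal positive charge. Next to N8 sits C2, a methylene end with the formal negative charge. In the second, C9 bears the amide nitrogen, which itself carries a methyl and an acetyl group, and C1 is a bare methylene end. The whole step reads `[CH:5]#[N+:8][CH2-:2].CC(=O)N(C)[CH:9]=[CH2:1]>>CC(=O)N(C)[C@@H:9]1[CH:5]=[N:8][CH2:2][CH2:1]1`. Two bonds form, C5-C9 and C2-C1. The product is a five-membered ring that holds a carbon-nitrogen double bond.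

As drawn, from left to right, this step is a 1,3-dipolar cycloaddition of a nitrile ylide to an alkene.

The forecaster reasoned that both partners were electron-rich, so the frontier-orbital match should be only moderate. It also thought the dipole highly reactive, and it expected an early transition state. For the overall energy, the forecaster argued that a carbon-carbon pi bond and one component of the carbon-nitrogen triple bond would give way to two strong carbon-carbon sigma bonds. It expected the charge-separated dipole to be consumed, and it concluded that the step should run strongly downhill.

Now we need a convention. Here the level is ωB97M-V/def2-TZVP//B3LYP-D3(BJ)/def2-SVP in the gas phase, energies are told in electronic energy and a barrier is measured from the separated molecules, save where something else is named.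

On that footing, the climb to the saddle point comes out as a barrier of 9.3 kcal/mol at ωB97M-V/def2-TZVP//B3LYP-D3(BJ)/def2-SVP in the gas phase, in electronic energy, above the separated molecules.

The blind forecast of 11.0 kcal/mol for the barrier in electronic energy above the separated molecules at ωB97M-V/def2-TZVP//B3LYP-D3(BJ)/def2-SVP in the gas phase was 1.7 kcal/mol too high, which counts as a hit.

With zero-point energy included, the calculation has a barrier of 11.0 kcal/mol at ωB97M-V/def2-TZVP//B3LYP-D3(BJ)/def2-SVP in the gas phase, in electronic energy with zero-point energy, above the separated molecules.

Enthalpy is the next kind of energy, and here the step shows a barrier of 10.2 kcal/mol at ωB97M-V/def2-TZVP//B3LYP-D3(BJ)/def2-SVP in the gas phase, in enthalpy, above the separated molecules.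

Going from electronic energy to enthalpy at B3LYP-D3(BJ)/def2-SVP in the gas phase moves the barrier, counted from the separated molecules, by 0.9 kcal/mol: the two values count as about the same.

The next quantity is the one that enters a rate expression: the climb to the saddle point with heat and the motions of the molecules counted in.

The harmonic treatment gives a barrier of 22.6 kcal/mol at ωB97M-V/def2-TZVP//B3LYP-D3(BJ)/def2-SVP in the gas phase, in free energy (harmonic, 1 atm), above the separated molecules.

Going from electronic energy to free energy (harmonic, 1 atm) at B3LYP-D3(BJ)/def2-SVP in the gas phase raises the barrier, counted from the separated molecules, by 13.3 kcal/mol.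

Treating the low modes after Grimme yields a barrier of 23.2 kcal/mol at ωB97M-V/def2-TZVP//B3LYP-D3(BJ)/def2-SVP in the gas phase, in free energy (low modes after Grimme, 1 atm), above the separated molecules.

The standard state is the last choice, and the harmonic treatment then gives a barrier of 20.8 kcal/mol at ωB97M-V/def2-TZVP//B3LYP-D3(BJ)/def2-SVP in the gas phase, in free energy (harmonic, 1 M), above the separated molecules.

With the Grimme low modes, the same choice yields a barrier of 21.3 kcal/mol at ωB97M-V/def2-TZVP//B3LYP-D3(BJ)/def2-SVP in the gas phase, in free energy (low modes after Grimme, 1 M), above the separated molecules.

Where does the step lead? The path ends at a reaction energy of -65.1 kcal/mol at ωB97M-V/def2-TZVP//B3LYP-D3(BJ)/def2-SVP in the gas phase, in electronic energy, between the minima at the two ends of the path.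

The geometry method gives a reaction energy of -56.5 kcal/mol at B3LYP-D3(BJ)/def2-SVP in the gas phase, in electronic energy, between the minima at the two ends of the path.

The two sides stand at a reaction energy of -71.0 kcal/mol at ωB97M-V/def2-TZVP//B3LYP-D3(BJ)/def2-SVP in the gas phase, in electronic energy, between the separate, relaxed molecules of the two sides.

For the overall energy of the step, the blind forecast of -56.0 kcal/mol for the reaction energy in electronic energy between the separate, relaxed molecules of the two sides at ωB97M-V/def2-TZVP//B3LYP-D3(BJ)/def2-SVP in the gas phase was 15.0 kcal/mol too high.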